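The diene `[CH2:6]=[C:9](C)[C:5](=[CH2:1])F` carries a fluorine atom on C5 and a methyl group on C9, the two inner carbons, while its ends C1 and C6 are plain methylene groups. The aldehyde `COC[CH:3]=[O:2]` has a methoxymethyl group on the carbonyl carbon C3, and O2 is the carbonyl oxygen. In the product `COC[C@H:3]1[CH2:1][C:5](F)=[C:9](C)[CH2:6][O:2]1` two new bonds are drawn: C1-C3 forms and C6-O2 forms. C1-C5, C9-C6 and C3-O2 each drop to a single bond, and C5-C9 rises to a double bond. The reacting atoms form a ring of six at the transition state, in the exo arrangement.

From the structures alone, the forecaster reasoned that lone-pair donation from fluorine would enrich C1 and pair it with the electrophilic C3. It thought that the methoxymethyl group would do little to activate the aldehyde, and it expected a simple aldehyde to be a sluggish partner. For the reaction energy the forecaster argued that trading two pi bonds for two sigma bonds should release energy. It reasoned further that the strong carbonyl pi bond would be only partly repaid by the new ether bond.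

A word on convention comes before any energy: barriers are counted from the separated molecules; unless something else is named they are given in electronic energy, in the gas phase, at ωB97M-V/def2-TZVP//B3LYP-D3(BJ)/def2-SVP. For this saddle point the calculation gives a 24.9 kcal/mol barrier in electronic energy above the separated molecules at ωB97M-V/def2-TZVP//B3LYP-D3(BJ)/def2-SVP in the gas phase. The blind forecast of 27.0 kcal/mol for the barrier in electronic energy above the separated molecules at ωB97M-V/def2-TZVP//B3LYP-D3(BJ)/def2-SVP in the gas phase lies 2.1 kcal/mol over the calculated value. The two sides of the equation are separated by a -29.7 kcal/mol reaction energy in electronic energy between the separate, relaxed molecules of the two sides at ωB97M-V/def2-TZVP//B3LYP-D3(BJ)/def2-SVP in the gas phase. As to this second quantity, the blind forecast of -20.0 kcal/mol for the reaction energy in electronic energy between the separate, relaxed molecules of the two sides at ωB97M-V/def2-TZVP//B3LYP-D3(BJ)/def2-SVP in the gas phase lies 9.7 kcal/mol over the calculated value.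

The same saddle point can be quoted in other kinds of energy. With vibrations at rest included, the value becomes a 26.5 kcal/mol barrier in electronic energy with zero-point energy above the separated molecules at ωB97M-V/def2-TZVP//B3LYP-D3(BJ)/def2-SVP in the gas phase. The thermal step beyond that leads to a 25.9 kcal/mol barrier in enthalpy above the separated molecules at ωB97M-V/def2-TZVP//B3LYP-D3(BJ)/def2-SVP in the gas phase. The free energy in the plain harmonic treatment comes out as a 38.6 kcal/mol barrier in free energy (harmonic, 1 atm) above the separated molecules at ωB97M-V/def2-TZVP//B3LYP-D3(BJ)/def2-SVP in the gas phase. When the low modes are handled differently, one finds a 39.5 kcal/mol barrier in free energy (low modes after Grimme, 1 atm) above the separated molecules at ωB97M-V/def2-TZVP//B3LYP-D3(BJ)/def2-SVP in the gas phase. The standard state of a free energy fixes the reference concentration or pressure at which every species is counted, and for dissolved species the convention is one mole per litre. Converted to that state, the number is a 37.6 kcal/mol barrier in free energy (low modes after Grimme, 1 M) above the separated molecules at ωB97M-V/def2-TZVP//B3LYP-D3(BJ)/def2-SVP in the gas phase.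

There remains the starting point of the count. Diene and aldehyde form a complex ahead of the saddle point, and from there the climb is a 26.2 kcal/mol barrier in electronic energy above the complex of the two partners at ωB97M-V/def2-TZVP//B3LYP-D3(BJ)/def2-SVP in the gas phase. In free energy the same zero yields a 28.8 kcal/mol barrier in free energy (low modes after Grimme, 1 atm) above the complex of the two partners at ωB97M-V/def2-TZVP//B3LYP-D3(BJ)/def2-SVP in the gas phase.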